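Start at the reactant end of the path, where the two molecules are still two molecules and every bond stands as drawn on the left: `CC[N-:9]/[N+:8](C)=[N:6]/C.FC(F)[C:5]#[CH:7]>>CC[N:9]1[N:8](C)[N:6](C)[C:5](C(F)F)=[CH:7]1`. As drawn, from left to right, this step is a 1,3-dipolar cycloaddition of an azimine to an alkyne.

The first molecule, `CC[N-:9]/[N+:8](C)=[N:6]/C`, is a chain of three nitrogens. N9, at one end, carries an ethyl group and the formal negative charge, and a single bond joins it to N8. N8, the middle nitrogen, carries a methyl group and the formal positive charge. N6, at the other end, carries a methyl group of its own and is drawn with a double bond to N8. Each of the three nitrogens thus bears one alkyl group, and none of them bears a hydrogen.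

The second molecule, `FC(F)[C:5]#[CH:7]`, is an alkyne of three carbons. C7 is the terminal alkyne carbon and holds one hydrogen. C5 is the inner alkyne carbon, joined to C7 by the triple bond, and it carries the difluoromethyl group, a carbon with one hydrogen and two fluorines attached directly to the reacting atom.

Now pair up the ends of the two molecules. N6-C5 forms, and N9-C7 forms: those are the two new bonds of the step. The methyl-bearing end of the nitrogen chain meets the carbon with the difluoromethyl group, and the ethyl-bearing end meets the carbon with the hydrogen. In the same step N6-N8 drops to a single bond and C5-C7 drops to a double bond. No bond breaks outright, and every atom that starts out bonded to a neighbour stays bonded to it.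

At the saddle point the reacting atoms N9, N8, N6, C5 and C7 form a ring of five atoms.

The product, `CC[N:9]1[N:8](C)[N:6](C)[C:5](C(F)F)=[CH:7]1`, is a five-membered ring of three nitrogens in a row and two carbons. N9 still has its ethyl group, N8 and N6 still have their methyl groups, C5 keeps the difluoromethyl group and C7 keeps its hydrogen. The formal charges of the left side are gone as drawn.

At B3LYP-D3(BJ)/def2-SVP in the gas phase: electronic energies, counted from the complex of the two partners; a bond's progress is the share made of its change in Wiberg bond order between the path's two ends. 11.0 kcal/mol up to the saddle point, -51.9 kcal/mol from end to end of the path. At the saddle point N6-C5 measures 2.32 Å (bond order 0.25) and N9-C7 measures 2.04 Å (bond order 0.38). There the two forming bonds have come 29% of their way on the mean; in its class, 158 steps computed alike, the median is 30% and eight of ten lie between 28% and 32%: this step lies at the lower edge of that span, within a point of its end. Up to a reaction energy of -51.5 kcal/mol, their median, these steps make up the more downhill half, with saddle points at a median of 29%; the other half at 30%: within a point of each other: in this class the two halves do not part; this step is of the more downhill half. Three classes computed alike, in the order of their median reaction energies, each with that median and with the median of how far the bonds have come at its saddle points: this step's class, 158 steps: -51.5 kcal/mol, 30%; a [2+2] cycloaddition of two ketenes to a cyclobutane-1,3-dione, 68 steps: -27.8 kcal/mol, 39%; a [1,7]-sigmatropic hydrogen shift, 67 steps: -3.7 kcal/mol, 49%. On a next step of this step's class allow for 2 points to either side of the class's median: eight of ten or more of its steps lie within that.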